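Let us put the step on the board and read it before we say anything about energies: `C[N+:2]([C-:8](C1CCC1)[CH:3]=[CH2:6])=[CH2:5]>>C[N:2]1[C:8](C2CCC2)=[CH:3][CH2:6][CH2:5]1`. N2 carries a methyl group, a formal positive charge and a double bond to the methylene end C5. Next to it sits C8, with a formal negative charge; C8 bears the cyclobutyl group and is joined to C3, and C3 has a double bond to the methylene end C6. The two methylene ends, C5 and C6, are the atoms that have to meet. C5-C6 forms. C3-C6 drops to a single bond. N2-C5 drops to a single bond. C8-C3 rises to a double bond. The product, `CN1CCC=C1C1CCC1`, carries a five-membered ring with the nitrogen in it and keeps the cyclobutyl group.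

As drawn, from left to right, this step is a 1,5-electrocyclisation of a C-vinyl azomethine ylide.

So we ask how high the barrier of this step is. And once we have a number for that one saddle point, what other numbers can we quote for it, all equally correct?

We begin by fixing our terms. Unless something else is named, an energy here is an electronic energy at ωB97M-V/def2-TZVP on geometries from B3LYP-D3(BJ)/def2-SVP in the gas phase, and a barrier is counted from the reactant at its lowest located minimum. This step has a barrier in electronic energy above the reactant at its lowest located minimum at ωB97M-V/def2-TZVP//B3LYP-D3(BJ)/def2-SVP in the gas phase that comes to 8.2 kcal/mol.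

Now we walk through the kinds of energy. With zero-point energy included, we have a barrier in electronic energy with zero-point energy above the reactant at its lowest located minimum at ωB97M-V/def2-TZVP//B3LYP-D3(BJ)/def2-SVP in the gas phase that comes to 7.8 kcal/mol. The enthalpy of activation is the enthalpy of the saddle point minus that of the reactant, each being the electronic energy plus the zero-point energy, the thermal energy and the pressure-volume term. On the board, the enthalpy entry is a barrier in enthalpy above the reactant at its lowest located minimum at ωB97M-V/def2-TZVP//B3LYP-D3(BJ)/def2-SVP in the gas phase that comes to 7.4 kcal/mol. The free energy enters as a barrier in free energy (harmonic, 1 atm) above the reactant at its lowest located minimum at ωB97M-V/def2-TZVP//B3LYP-D3(BJ)/def2-SVP in the gas phase that comes to 7.8 kcal/mol. Treating the low modes after Grimme, we write a barrier in free energy (low modes after Grimme, 1 atm) above the reactant at its lowest located minimum at ωB97M-V/def2-TZVP//B3LYP-D3(BJ)/def2-SVP in the gas phase that comes to 7.9 kcal/mol. Then we turn to the standard state, where the harmonic treatment has a barrier in free energy (harmonic, 1 M) above the reactant at its lowest located minimum at ωB97M-V/def2-TZVP//B3LYP-D3(BJ)/def2-SVP in the gas phase that comes to 7.8 kcal/mol. Grimme's treatment there has a barrier in free energy (low modes after Grimme, 1 M) above the reactant at its lowest located minimum at ωB97M-V/def2-TZVP//B3LYP-D3(BJ)/def2-SVP in the gas phase that comes to 7.9 kcal/mol.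

Next we keep the geometries and vary the level. The barrier in electronic energy above the reactant at its lowest located minimum in the gas phase, always with the saddle point and the minima on both sides as optimised at B3LYP-D3(BJ)/def2-SVP, comes to 9.6 kcal/mol at B3LYP-D3(BJ)/def2-SVP, 10.3 kcal/mol at B3LYP-D3(BJ)/def2-TZVP, 9.3 kcal/mol at PBE0-D3(BJ)/def2-TZVP and 8.2 kcal/mol at ωB97M-V/def2-TZVP. Two of these levels we can place against the level of the geometry itself. Set against B3LYP-D3(BJ)/def2-SVP, B3LYP-D3(BJ)/def2-TZVP//B3LYP-D3(BJ)/def2-SVP moves the barrier, counted from the reactant at its lowest located minimum, by 0.7 kcal/mol, which counts as about the same, both in electronic energy in the gas phase. Likewise, set against B3LYP-D3(BJ)/def2-SVP, PBE0-D3(BJ)/def2-TZVP//B3LYP-D3(BJ)/def2-SVP moves the barrier, counted from the reactant at its lowest located minimum, by 0.3 kcal/mol, which counts as about the same, both in electronic energy in the gas phase.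

Last, what does a surrounding continuum do to the barrier? For one solvent, going from the gas phase to a conductor-like polarizable continuum model of acetonitrile at B3LYP-D3(BJ)/def2-SVP, in electronic energy, moves the barrier, counted from the reactant at its lowest located minimum, by 0.1 kcal/mol, which counts as about the same. With the second model of that solvent, going from the gas phase to the SMD (solvation model based on density) continuum model of acetonitrile at B3LYP-D3(BJ)/def2-SVP, in electronic energy, moves the barrier, counted from the reactant at its lowest located minimum, by 0.4 kcal/mol, which counts as about the same. Then we take the other solvent, and going from the gas phase to a conductor-like polarizable continuum model of toluene at B3LYP-D3(BJ)/def2-SVP, in electronic energy, moves the barrier, counted from the reactant at its lowest located minimum, by 0.0 kcal/mol, which counts as about the same. Its second model completes the row: going from the gas phase to the SMD (solvation model based on density) continuum model of toluene at B3LYP-D3(BJ)/def2-SVP, in electronic energy, moves the barrier, counted from the reactant at its lowest located minimum, by 0.2 kcal/mol, which counts as about the same.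

Where the step leads is our final question. The path ends with a -44.2 kcal/mol reaction energy in electronic energy between the minima at the two ends of the path at B3LYP-D3(BJ)/def2-SVP in the gas phase. The step delivers a -51.3 kcal/mol reaction energy in electronic energy between the minima at the two ends of the path at ωB97M-V/def2-TZVP//B3LYP-D3(BJ)/def2-SVP in the gas phase.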